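`C[C:6](C)=[N+:5]=[N-:8].C[C:7](C=O)=[CH2:3]>>C[C:6]1(C)[N:5]=[N:8][CH2:3][C@@:7]1(C)C=O`

`C[C:6](C)=[N+:5]=[N-:8].C[C:7](C)=[CH2:3]>>C[C:6]1(C)[N:5]=[N:8][CH2:3][C:7]1(C)C`

As drawn, from left to right, either reaction is a 1,3-dipolar cycloaddition of a diazo compound to an alkene.

The formyl member and the methyl member start from one and the same diazo compound: C6 carries two methyl groups and is joined to N5, and N5 is joined to the terminal N8, with a formal positive charge on N5 and a formal negative charge on N8. Each partner is an alkene with a terminal methylene, C3, double-bonded to C7, and C7 carries one methyl group in both. Two bonds form in both reactions: C6-C7 and N8-C3. C6-N5 drops to a single bond, and C7-C3 drops to a single bond. No pair of joined atoms comes apart, and the formal charges are gone in the products. The one change is the other group on C7: a formyl group in the formyl member, a methyl group in the methyl member. It sits directly on C7, an atom that gains a bond. Both products are five-membered rings of C6, N5, N8, C3 and C7, with the two nitrogens double-bonded to each other and two methyl groups on C6. In the formyl member's product C7 holds a methyl group and the formyl group and is a stereocentre; in the methyl member's product C7 holds two methyl groups.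

No lower barrier is named where the two lie within 1.0 kcal/mol; for either member a barrier is the height above the separated molecules; the numbers compared are electronic energies at B3LYP-D3(BJ)/def2-SVP; both media are asked on one set of geometries, optimised in the gas phase.

The barriers in the gas phase are 6.3 kcal/mol for the formyl member and 14.4 kcal/mol for the methyl member: the formyl member has the lower one, by 8.1 kcal/mol.

The formyl member's barrier stands at 6.3 kcal/mol and the methyl member's at 15.3 kcal/mol in a conductor-like polarizable continuum model of acetonitrile; between the two lies a gap of 9.0 kcal/mol, the formyl member being the lower.

The barriers move by 0.0 kcal/mol for the formyl member and by +0.9 kcal/mol for the methyl member between the gas phase and the conductor-like model of acetonitrile; taken as the methyl member's barrier less the formyl member's, the gap is +8.1 kcal/mol in the gas phase and +9.0 kcal/mol in the conductor-like model of acetonitrile, a move of 0.9 kcal/mol.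

Across 120 counted pairs of 137 reactions in this class, by size, the median move is 0.8 kcal/mol for a barrier and 0.5 kcal/mol for a gap, and eight gaps of ten move by 1.1 kcal/mol or less; counted over the 100 pairs whose gap is called in the gas phase: the same order in the conductor-like model of acetonitrile in 95, the other order in none, too close to call in 5; this pair is one of those counted.

Should a further pair of this class come up, the gap in the conductor-like model of acetonitrile is estimated as the gap in the gas phase, plus or minus 1.1 kcal/mol in eight cases of ten; the barriers themselves move somewhat further: 0.8 kcal/mol in the median against 0.5 kcal/mol, less than twice as far; these numbers are on the change of medium alone, not on how true the continuum model is.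

Worked on this pair: a move of 0.9 kcal/mol, within the 1.1 kcal/mol that eight of ten keep; and the order stands: the lower barrier is the formyl member's in the gas phase and in the conductor-like model of acetonitrile.

How often such an estimate holds was counted on some computed cases of the class; for further cases it may hold less often.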